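In `Fc1cc(F)cc([C@:8]23O[C@H:9]([CH:6]=[CH:4]2)[C:5](C(F)(F)F)=[C:2]3C(F)(F)F)c1>>Fc1cc(F)cc(-[c:8]2o[cH:9][cH:6][cH:4]2)c1.FC(F)(F)[C:5]#[C:2]C(F)(F)F`, the bonds that have to be broken are C8-C2 and C9-C5, and no bond has to be made between atoms that were unbonded. Every other change lies in the order of bonds that already exist. The reactant is a bicyclic ether in which one oxygen atom bridges the two ring-junction carbons C8 and C9. C8 carries the difluorophenyl group and C9 carries a hydrogen atom. Two further links span these ring-junction carbons. One is the pair C4 and C6, joined by a double bond, with C4 on C8 and C6 on C9. The other is the pair C2 and C5, also joined by a double bond, with C2 on C8 and C5 on C9, and each atom of this pair bears a trifluoromethyl group. The oxygen, C8, C4, C6 and C9 form a five-membered ring; the oxygen, C8, C2, C5 and C9 form a second one; the six carbons C8, C4, C6, C9, C5 and C2 form a six-membered ring. Cutting C8-C2 and C9-C5 removes the pair C2 and C5 and leaves the first five-membered ring intact. That ring becomes the furan ring of the product, with the difluorophenyl group still on C8 and the hydrogen still on C9. The departing pair keeps its two trifluoromethyl groups and becomes an alkyne. Read from the products, the step is a cycloaddition of this alkyne across C8 and C9 of the furan; read from the bicycle, it is the reverse. How high is the saddle point between the two sides?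

Each number in a solvent rests on single points at the gas-phase geometries, in electronic energy at B3LYP-D3(BJ)/def2-SVP, and is set against the gas phase; the barrier is counted from the minimum at the reactant end of the path; up to 0.5 kcal/mol counts as about the same. The calculation gives this step a barrier of 28.8 kcal/mol in the gas phase. With the conductor-like model, acetonitrile leaves the barrier unchanged to the tenth of a kcal/mol; toluene leaves it unchanged to the tenth of a kcal/mol: both count as about the same as in the gas phase. With SMD, acetonitrile raises the barrier by 0.3 kcal/mol; toluene raises it by 0.2 kcal/mol: both count as about the same as in the gas phase. Which of the two continuum models is used, the conductor-like one or SMD, moves the barrier by no more than 0.5 kcal/mol for either solvent. Charges are IAO charges. The labelled atoms are the furan carbons C4, C6, C8 and C9 and the alkyne carbons C2 and C5 as drawn: at them C8-C2 and C9-C5 break, C8-C4 and C6-C9 each rise to a double bond, C5-C2 rises to a triple bond, and C4-C6 drops to a single bond. At the transition state the labelled atoms bear 0.12 e more charge, signs aside, than at the reactant end of the path. Take 100 steps computed alike whose labelled atoms bear over 0.10 e more charge, signs aside, at the transition state: acetonitrile in the conductor-like model lowers the barrier in 62 of them, leaves it about the same in 21 and raises it in 17; this step is among the 21 with about the same barrier; in SMD acetonitrile leaves this step's barrier about the same. This step's gas-phase barrier is better taken from ωB97M-V/def2-TZVP, which on the same geometries gives 35.9 kcal/mol.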